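`NC(=O)[CH2:10]/[CH:2]=[CH:6]\[CH:5]=[CH:9]/[CH:7]=[CH2:11]>>NC(=O)/[CH:10]=[CH:2]/[CH:6]=[CH:5]\[CH:9]=[CH:7]/[CH3:11]`

`O=[N+]([O-])c1ccc([CH2:10]/[CH:2]=[CH:6]\[CH:5]=[CH:9]/[CH:7]=[CH2:11])cc1>>O=[N+]([O-])c1ccc(/[CH:10]=[CH:2]/[CH:6]=[CH:5]\[CH:9]=[CH:7]/[CH3:11])cc1`

Each of the two reactions drawn here, read from left to right, is a [1,7]-sigmatropic hydrogen shift.

Same in both: an open chain of seven carbons, running C10, C2, C6, C5, C9, C7, C11. C10 is the saturated carbon, with two hydrogens on it, one of them H10. The other six carbons make a triene, with double bonds between C2 and C6, between C5 and C9, and between C7 and C11, and C11 is a bare methylene end. The drawn change is also the same in both: H10-C10 breaks and H10-C11 forms, so H10 crosses from one end of the chain to the other. The double bonds all shift by one place. C2-C6 drops to a single bond. C5-C9 drops to a single bond. C7-C11 drops to a single bond. C10-C2 rises to a double bond. C6-C5 rises to a double bond. C9-C7 rises to a double bond.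

Only the group on C10 differs, and it sits right on a reacting atom, the carbon that gives up H10. In the carbamoyl member it is a primary amide, bonded to C10 through its carbonyl carbon. In the 4-nitrophenyl member it is a benzene ring, bonded to C10 through one ring carbon, with the nitro group on the ring carbon opposite.

Each product is again an open triene. C11 is now a methyl end, and C10 is a doubly bonded carbon that still carries its group.

One set of geometries, from B3LYP-D3(BJ)/def2-SVP, serves both levels; the numbers compared are electronic energies in the gas phase; the two barriers have one kind of zero: the reactant at its lowest located minimum; which barrier is the lower is said only for gaps over 1.0 kcal/mol.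

At B3LYP-D3(BJ)/def2-SVP, the carbamoyl member has a barrier of 18.9 kcal/mol and the 4-nitrophenyl member one of 17.8 kcal/mol; between the two lies a gap of 1.1 kcal/mol, the 4-nitrophenyl member being the lower.

At ωB97M-V/def2-TZVP the calculation gives 25.7 kcal/mol for the carbamoyl member and 24.9 kcal/mol for the 4-nitrophenyl member; at 0.8 kcal/mol apart the two are too close to call.

The change from B3LYP-D3(BJ)/def2-SVP to ωB97M-V/def2-TZVP moves the carbamoyl member's barrier by +6.8 kcal/mol and the 4-nitrophenyl member's by +7.1 kcal/mol; the gap, the 4-nitrophenyl member's barrier less the carbamoyl member's, goes from -1.1 kcal/mol to -0.8 kcal/mol: a move of 0.3 kcal/mol.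

Among 164 counted pairs that 66 reactions of the class form, a single barrier moves by a median of 6.2 kcal/mol, the gap of a pair by a median of 0.5 kcal/mol, signs left aside; eight of ten gaps keep within 0.8 kcal/mol; where the gap is called at B3LYP-D3(BJ)/def2-SVP, in 102 pairs, the order holds at ωB97M-V/def2-TZVP in 79, turns in none and is too close to call in 23; this pair is one of those counted.

Turning to a further pair of the class, the gap at B3LYP-D3(BJ)/def2-SVP stands for the gap at ωB97M-V/def2-TZVP, give or take 0.8 kcal/mol in eight cases of ten; the barriers themselves move at least twice as far: 6.2 kcal/mol in the median against 0.5 kcal/mol; what is counted is how the change of level carries through a pair, not the error of either level.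

The gap of this pair moves by 0.3 kcal/mol, which lies within the 0.8 kcal/mol of eight in ten; and the order that is called at B3LYP-D3(BJ)/def2-SVP cannot be called at ωB97M-V/def2-TZVP.

How often such an estimate holds was counted on some computed cases of the class; for further cases it may hold less often.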